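How far, and which way, is the barrier of a step like this one corrected, and what margin should I keep on the next step of its kind?

Let us start with the groups drawn on and next to the reacting atoms in `C[CH:4]=[CH2:2].C=C(C)[CH:1](C)[CH3:3]>>C[CH2:4][CH3:2].C=C(C)[C:1](C)=[CH2:3]`. In this step two carbon-hydrogen bonds form, two carbon-hydrogen bonds break, a carbon-carbon single bond becomes a double bond and a carbon-carbon double bond becomes a single bond; the steps of its class, steps that start from two molecules, taken from a public data set and computed anew, all share this pattern of bonds between the same elements. The class takes in which changing bonds share an atom and leaves out all else in a structure; in size the members go up to 10 non-hydrogen atoms.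

The left side holds two alkenes. Propene carries a methyl group on C4, and C2 is its methylene end; the double bond joins C4 and C2. The partner is a branched alkene of six carbons. Its C1 is a saturated carbon bearing H1, a methyl group, the methyl carbon C3 and an isopropenyl group, which has a methylene end and a methyl group of its own. H3 is one of the three hydrogens on C3.

Now the bonds, atom by atom. The C1-H1 bond breaks and C4-H1 forms. The C3-H3 bond breaks and C2-H3 forms. C1-C3 rises to a double bond, and C4-C2 drops to a single bond. At the saddle point the reacting atoms form a ring of six atoms: C1, H1, C4, C2, H3 and C3. The products are propane, in which C4 has gained H1 and C2 has gained H3, and a diene, in which C1 now bears three carbons and the new double bond C1-C3 ends in a methylene, C3.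

The two barriers told here count from the separated molecules; in this class two molecules meet at the saddle point; all at B3LYP-D3(BJ)/def2-SVP, geometries and harmonic frequencies too, as ideal gases at 298.15 K and 1 atm each. The Gibbs free energy of activation is the electronic barrier plus the changes in zero-point energy and thermal enthalpy, plus the entropy term, which is minus the temperature times the change in entropy. This step's barrier: 38.4 kcal/mol in electronic energy, 48.5 kcal/mol in free energy; the correction is +10.1 kcal/mol. +13.6 kcal/mol is the entropy term by itself: where two molecules moved and turned freely, one unit does so at the saddle point, and the rest has become vibration. 74 steps of the class are counted: their median correction is +8.1 kcal/mol, and four of five run from +7.2 kcal/mol to +9.0 kcal/mol; this step's correction lies over that range. To estimate a further step of this class, add 8.1 kcal/mol to its electronic barrier and expect to be within 0.9 kcal/mol, as for at least four in five counted steps. Checked on this step itself: 46.5 kcal/mol from the rule, 48.5 kcal/mol from the calculation, a distance of 2.0 kcal/mol, outside the margin. On the same geometries the more reliable ωB97M-V/def2-TZVP gives this step an electronic barrier of 48.8 kcal/mol.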